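`Fc1cccc([N:9]=[N+:6]=[N-:8])c1.N#C[C:2](C#N)=[CH2:3]>>N#C[C:2]1(C#N)[N:8]=[N:6][N:9](c2cccc(F)c2)[CH2:3]1`

`N#CC[N:9]=[N+:6]=[N-:8].N#C[C:2](C#N)=[CH2:3]>>N#CC[N:9]1[N:6]=[N:8][C:2](C#N)(C#N)[CH2:3]1`

One class holds both reactions shown: taken from left to right as drawn, either one is a 1,3-dipolar cycloaddition of an azide to an alkene.

One group is exchanged between the two reactions: the substituent on N9 is a 3-fluorophenyl ring in the 3-fluorophenyl member and a cyanomethyl group in the cyanomethyl member. In the 3-fluorophenyl member, a ring carbon is bonded to N9, and the fluorine stands at the meta position of that ring. In the cyanomethyl member, a methylene carbon is bonded to N9, and it carries the cyano group. The left-hand side of each reaction holds two separate molecules: an azide, with its nitrogen chain N9, N6, N8, and one alkene, common to both members, whose C2 bears two cyano groups and whose C3 is a methylene end. The right-hand side of each holds one molecule, with a five-membered ring built from N9, N6, N8, C2 and C3. Two bonds form, N9-C3 and N8-C2, and they close this ring. C3-C2 and N9-N6 each drop to a single bond. The formal charges that N6 and N8 carry on the left-hand side are absent on the right-hand side. On both sides the exchanged group stands directly on N9, an atom that gains a bond, and the group's own atoms take no part in the bond changes: on the left-hand side it ends the azide chain, and on the right-hand side it is the substituent on the ring nitrogen between N6 and C3.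

Structures are not part of the comparison: reactants and products are the gas-phase ones in both media; one definition serves both members: right-hand side less left-hand side, taken between the separate, relaxed molecules of the two sides; what is compared throughout is the electronic reaction energy at B3LYP-D3(BJ)/def2-SVP; lower means further towards the negative; at 1.0 kcal/mol or less apart, two reaction energies are too close to call.

In the gas phase, -16.5 kcal/mol is computed as the reaction energy of the 3-fluorophenyl member, -18.2 kcal/mol as that of the cyanomethyl member; the two differ by 1.7 kcal/mol, with the cyanomethyl member the lower.

The 3-fluorophenyl member's reaction energy in a conductor-like polarizable continuum model of acetonitrile amounts to -17.0 kcal/mol, the cyanomethyl member's to -18.3 kcal/mol; the difference comes to 1.3 kcal/mol, and the lower value belongs to the cyanomethyl member.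

The difference, the cyanomethyl member's reaction energy less the 3-fluorophenyl member's, is what a formal exchange would cost or give: the cyanomethyl member's reaction forwards together with the 3-fluorophenyl member's backwards.

As the medium changes, the 3-fluorophenyl member's reaction energy shifts by -0.5 kcal/mol, the cyanomethyl member's by -0.1 kcal/mol; with its sign, the difference is -1.7 kcal/mol before and -1.3 kcal/mol after the change, 0.4 kcal/mol apart.

From 758 reactions of this class 837 pairs were formed and counted: by size, reaction energies shift by 1.0 kcal/mol in the median and differences change by 0.5 kcal/mol; eight in ten differences change by no more than 1.3 kcal/mol; ranking is possible in the gas phase for 574 pairs: in the conductor-like model of acetonitrile the ranking comes out the same in 505, opposite in 8, too close to call in 61; this pair was itself counted for the class.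

In the case of one more pair from this class, estimate the difference in the conductor-like model of acetonitrile by the one in the gas phase; eight times out of ten the two lie within 1.3 kcal/mol; the ranking is kept in 505 of 574 ranked pairs; for a single reaction energy the median shift is 1.0 kcal/mol: at least twice a difference's 0.5 kcal/mol; the 1.3 kcal/mol reflects how the differences scatter, not how accurate the continuum model is.

Carried over unchanged, this pair's difference would be off by 0.4 kcal/mol, within the 1.3 kcal/mol allowed; the cyanomethyl member stays the lower member, in the gas phase and in the conductor-like model of acetonitrile.

How often such an estimate holds was counted on some computed cases of the class; for further cases it may hold less often.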